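The bonds to make and break, labelled on the atoms, stand in this reaction: `C=[CH:9][CH2:6][NH:8][CH:2]=O>>[NH:8]=[CH2:6].C=[CH:9][CH:2]=O`. The steps of one class all share one pattern of changing bonds between the same elements; in this step a carbon-carbon bond forms, a carbon-carbon bond breaks, a carbon-nitrogen bond breaks and a carbon-nitrogen single bond becomes a double bond; the members are steps that start from one molecule, taken from two public data sets and computed anew. For the class it counts which bonds change and which of them share an atom, nothing else in the molecule; no member has more than 10 non-hydrogen atoms. C2-C9 forms. C6-C9 and N8-C2 break. C6-N8 rises to a double bond. The one starting molecule, `C=[CH:9][CH2:6][NH:8][CH:2]=O`, is a formamide with an allyl group on its nitrogen. N8 bears one hydrogen and two carbon neighbours, C2 and C6. C2 is the formyl carbon, with its hydrogen and its double bond to oxygen. C6 is the methylene carbon of the allyl group, and it links N8 to C9. C9 bears one hydrogen and a double bond to the unlabelled terminal methylene carbon. Read along the chain, the reacting atoms run C9, C6, N8, C2, and the bond that forms joins the two ends of that run. At the saddle point the reacting atoms form a ring of four atoms. One molecule gives two. New in `[CH2:6]=[NH:8]`, methanimine, is the double bond between C6 and N8: C6 is now a methylene end with two hydrogens, and N8 an imine nitrogen with one. New in `C=[CH:9][CH:2]=O`, acrolein, is the single bond between C9 and C2: C9 now bears the vinyl double bond, and C2 is an aldehyde carbon. In this class one molecule passes through the saddle point; its barriers here are measured from the minimum at the reactant end of the path, at B3LYP-D3(BJ)/def2-SVP, gas phase, on that level's own geometries and harmonic frequencies. No vibration is ever at rest; what all of them keep at absolute zero is the zero-point energy, and its change enters the barrier. -3.1 kcal/mol: that is the correction of this step, whose barrier is 95.0 kcal/mol in electronic energy and 91.9 kcal/mol with zero-point energy. 151 of this class's steps give a median correction of -3.2 kcal/mol; their middle four fifths span -4.2 kcal/mol to -2.4 kcal/mol; the step told here lies inside that range. To estimate a further step of this class, take 3.2 kcal/mol off its electronic barrier and expect to be within 1.0 kcal/mol, as for at least four in five counted steps. Here: 91.8 kcal/mol with the median correction, 91.9 kcal/mol by the calculation: 0.1 kcal/mol apart, inside the margin.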